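`C[C@H:1]1[CH:6]=[C:3](c2cc(F)cc(F)c2)[CH2:7][N:9]=[N:5]1>>C/[CH:1]=[CH:6]\[C:3](c1cc(F)cc(F)c1)=[CH2:7].[N:9]#[N:5]`

`C[C@@H:1]1[CH:6]=[C:3](C(=O)C(F)(F)F)[CH2:7][N:9]=[N:5]1>>C/[CH:1]=[CH:6]\[C:3](C(=O)C(F)(F)F)=[CH2:7].[N:9]#[N:5]`

One class holds both reactions shown: taken from left to right as drawn, either one is a retro-Diels-Alder loss of dinitrogen from a 3,6-dihydropyridazine to a diene.

The two reactions differ in one group, the one on C3: a 3,5-difluorophenyl group in the 3,5-difluorophenyl member, a trifluoroacetyl group in the trifluoroacetyl member. Each left-hand side is a single molecule, a six-membered ring that holds two neighbouring nitrogen atoms. In ring order its atoms are C1, C6, C3, C7, N9 and N5, with double bonds at C6-C3 and N9-N5. Each right-hand side is two molecules: an open-chain diene built on C1, C6, C3 and C7, and dinitrogen, made of N9 and N5. Two bonds of the left-hand side are gone on the right, C1-N5 and C7-N9. C1-C6 rises to a double bond and C3-C7 rises to a double bond. N9-N5 rises to a triple bond, and C6-C3 drops to a single bond. The changed group stands on C3 on both sides, and C3 is itself an atom of two bonds that change, C6-C3 and C3-C7. C3 is also the neighbour of C7, which loses its bond to N9. In the trifluoroacetyl member a carbonyl carbon is attached to C3, and the three fluorine atoms stand three bonds from C3. In the 3,5-difluorophenyl member a ring carbon is attached to C3, and the two fluorine atoms stand four bonds from C3.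

Right-hand side less left-hand side, taken between the separate, relaxed molecules of the two sides: that is either member's reaction energy; the structures of reactants and products were optimised once, at B3LYP-D3(BJ)/def2-SVP, and both levels use them; reaction energies are ranked with their signs, the more negative being the lower, and not ranked at 1.0 kcal/mol or less apart; neither the kind of energy nor the medium changes: each number is an electronic reaction energy in the gas phase. Taken at B3LYP-D3(BJ)/def2-SVP, the reaction energy is -28.3 kcal/mol in the 3,5-difluorophenyl member's case and -26.9 kcal/mol in the trifluoroacetyl member's: a difference of 1.4 kcal/mol, and the 3,5-difluorophenyl member lies lower. For the reaction energy at ωB97M-V/def2-TZVP the calculation returns -33.4 kcal/mol for the 3,5-difluorophenyl member and -33.1 kcal/mol for the trifluoroacetyl member; the two differ by 0.3 kcal/mol: too close to call. Run the trifluoroacetyl member's reaction forwards and the 3,5-difluorophenyl member's backwards, on paper: the energy of that exchange is the trifluoroacetyl member's reaction energy less the 3,5-difluorophenyl member's. The shifts from B3LYP-D3(BJ)/def2-SVP to ωB97M-V/def2-TZVP are -5.1 kcal/mol (the 3,5-difluorophenyl member) and -6.2 kcal/mol (the trifluoroacetyl member); with its sign, the difference is +1.4 kcal/mol before and +0.3 kcal/mol after the change, 1.1 kcal/mol apart. Within the class (315 counted pairs from 253 reactions), the median sizes are 4.5 kcal/mol for the shift of a reaction energy and 0.5 kcal/mol for the change of a difference; in eight pairs out of ten the change stays at 1.2 kcal/mol or less; ranking is possible at B3LYP-D3(BJ)/def2-SVP for 240 pairs: at ωB97M-V/def2-TZVP the ranking comes out the same in 201, opposite in none, too close to call in 39; this pair is one of the pairs counted for the class. On a further pair from this class, carry the difference at B3LYP-D3(BJ)/def2-SVP over unchanged; eight times out of ten the difference at ωB97M-V/def2-TZVP lies within 1.2 kcal/mol of that; the lower member stays the lower in 201 of 240 pairs that can be ranked; for a single reaction energy the median shift is 4.5 kcal/mol: at least twice a difference's 0.5 kcal/mol; agreement between the two settings is counted; the accuracy of either level is a separate matter. In this pair the difference changes by 1.1 kcal/mol, within the rule's 1.2 kcal/mol; the ranking that can be given at B3LYP-D3(BJ)/def2-SVP, with the 3,5-difluorophenyl member lower, is too close to call at ωB97M-V/def2-TZVP.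

How often such an estimate holds was counted on some computed cases of the class; for further cases it may hold less often.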